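How high is the barrier of `O=c1o[cH:4][c:9](C(F)(F)F)[cH:7][cH:2]1.CS[C:8]#[C:6]C>>CS[C:8]1=[C:6](C)[C@H:4]2OC(=O)[C@@H:2]1[CH:7]=[C:9]2C(F)(F)F`, and what does its transition state look like?

On sight of the structures the forecaster thought that the ring would offer a four-carbon stretch to the two alkyne carbons and that both new bonds would form in a single transition state. As drawn, from left to right, this step is a Diels-Alder reaction of a 2-pyrone with an alkyne. Partner A is `O=c1[cH:2][cH:7][c:9](C(F)(F)F)[cH:4]o1`, which bears C2, C4, C7 and C9, and partner B is `C[C:6]#[C:8]SC`, which bears C6 and C8.

Let us read the drawing with care. In partner A, C2 stands next to the carbonyl carbon and C4 is bound to the ring oxygen. C7 and C9 link these two ring carbons, and the trifluoromethyl group sits on C9. In partner B, the methylthio group sits on C8 and a methyl group on C6. Two bonds form, C2-C8 and C4-C6. The product is `CS[C:8]1=[C:6](C)[C@H:4]2OC(=O)[C@@H:2]1[CH:7]=[C:9]2C(F)(F)F`. In it, C7-C9 rises to a double bond, while C2-C7 and C9-C4 each drop to a single bond and C8-C6 drops from a triple to a double bond.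

The forecaster argued that the lactone carbonyl and the trifluoromethyl group would drain electrons from the ring. It expected the sulfur on C8 to push electron density onto C6 and to leave C8 the more electrophilic alkyne carbon. It thought that C4 would answer a nucleophile more readily than C2. The forecaster concluded that C4-C6 should run ahead at the transition state and that C2-C8 should lag. It pictured the two lengths as moderately unequal.

For the barrier, the forecaster reasoned that the ring would give up its conjugation reluctantly. It judged the alkyne a poor two-carbon partner. It argued that the loss of translational and rotational freedom should add a further cost in free energy. The forecaster expected the match of the two partners to lower that hurdle only in part. It concluded that the transition state should be central, neither early nor late.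

Now we can turn to the calculation. The level is ωB97M-V/def2-TZVP//B3LYP-D3(BJ)/def2-SVP in the gas phase and the energies are given in free energy (harmonic, 1 atm), unless something else is named; a barrier is counted from the separated molecules. The calculation gives a barrier of 36.4 kcal/mol in free energy (harmonic, 1 atm) above the separated molecules at ωB97M-V/def2-TZVP//B3LYP-D3(BJ)/def2-SVP in the gas phase. The blind forecast of 31.0 kcal/mol for the barrier in free energy (harmonic, 1 atm) above the separated molecules at ωB97M-V/def2-TZVP//B3LYP-D3(BJ)/def2-SVP in the gas phase was 5.4 kcal/mol too low. The step as a whole comes with a reaction energy of -21.3 kcal/mol in free energy (harmonic, 1 atm) between the separate, relaxed molecules of the two sides at ωB97M-V/def2-TZVP//B3LYP-D3(BJ)/def2-SVP in the gas phase.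

Next come the two forming bonds. The optimised structure has a C4-C6 distance of 1.81 Å at the transition state. The forecast of 2.15 Å for C4-C6 was 0.34 Å too long. For the other new bond, the same structure has a C2-C8 distance of 3.45 Å. The forecast of 2.60 Å for C2-C8 was 0.85 Å too short. The finished bonds stand at a C4-C6 distance of 1.53 Å at the product end of the path and a C2-C8 distance of 1.54 Å.

How do the frontier orbitals of the two partners line up? Partner B brings the HOMO of partner B at -5.8 eV at B3LYP-D3(BJ)/def2-SVP, and partner A brings the LUMO of partner A at -2.4 eV at B3LYP-D3(BJ)/def2-SVP. The gap from the HOMO of partner A to the LUMO of partner B at B3LYP-D3(BJ)/def2-SVP, 7.5 eV, is larger than the gap from the HOMO of partner B to the LUMO of partner A at B3LYP-D3(BJ)/def2-SVP, 3.4 eV.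

The final question is how far each bond has come. The bond orders are of Wiberg's kind, in the IAO basis and the charges are IAO charges, at B3LYP-D3(BJ)/def2-SVP. The new bonds stand at a C4-C6 bond order of 0.58 at the transition state and a C2-C8 bond order of 0.09. Within the ring, the computed structure has a C7-C9 bond order of 1.36, a C2-C7 bond order of 1.51 and a C9-C4 bond order of 1.19. The alkyne unit shows a C8-C6 bond order of 2.13. As for charge, partner B has given up 0.33 e of charge at the transition state. C4-C6 has made 60% of its change in bond order at the transition state, and C2-C8 has made 9% of its change in bond order. On average the two forming bonds stand at 35% of their change in bond order. The blind forecast that the transition state would be central does not hold: this is an early transition state.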